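Question: which bonds have to be made and broken in the step `c1coc([C:7]2=[CH:1][CH2:8][S:6][CH:5]=[CH:9]2)c1>>c1coc(/[C:7](=[CH:9]/[CH:5]=[S:6])[CH:1]=[CH2:8])c1`, and what sits at the atoms that carry them?

The step drawn here, read from left to right, is a six-electron ring opening of a 2H-thiopyran, in which the bond from sulfur to the saturated ring carbon breaks, to an open-chain thiocarbonyl compound with a cis middle double bond.

One bond breaks: S6-C8. Three atom pairs that are singly bonded in the reactant gain a double bond in the drawing: S6-C5 rises to a double bond, C8-C1 rises to a double bond, and C7-C9 rises to a double bond, the cis middle double bond of the product. C1-C7 drops to a single bond, and C9-C5 drops to a single bond. The reactant, `[CH:5]1=[CH:9][C:7](c2ccco2)=[CH:1][CH2:8][S:6]1`, is a six-membered ring of five carbons and one sulfur, with a furan ring as its one substituent. The product, `[CH2:8]=[CH:1]/[C:7](=[CH:9]\[CH:5]=[S:6])c1ccco1`, is an open-chain thioaldehyde that carries a vinyl group and a furan ring on the same carbon. C8 is a ring methylene carbon in the reactant and the terminal methylene end of the vinyl group in the product. S6 has no substituent in the product and stands at the end of the chain. C5 bears one hydrogen, and it is the thioaldehyde carbon of the product. C7 bears the furan ring, bonded through the furan carbon next to oxygen.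

Energies, geometries and harmonic frequencies alike come from B3LYP-D3(BJ)/def2-SVP, gas phase; for both reaction energies the reactant side's energy is taken off the product side's: a difference between the reactant and the product, each at its lowest located minimum; the class is one in which one molecule becomes another. For this step the calculation gives a reaction energy of 14.1 kcal/mol in electronic energy and of 13.1 kcal/mol with zero-point energy: its correction is -1.0 kcal/mol. Every vibration keeps some energy even at absolute zero, its zero-point energy; as many molecules leave as entered, and what changes is how stiff the vibrations are. Leaving the class aside and counting all 14,077 computed steps in which one molecule becomes another, none larger than 26 non-hydrogen atoms, 0.0 kcal/mol is the median correction, and from -0.9 kcal/mol to +1.8 kcal/mol lie four in five; so a step of no known class is estimated by its electronic reaction energy unchanged, with 1.8 kcal/mol as the margin. The 290 steps counted for this class have their median correction at -1.0 kcal/mol, and four in five of the corrections lie between -1.2 kcal/mol and -0.8 kcal/mol; this step's own correction lies inside that range. For a further step of the class: take 1.0 kcal/mol off its electronic reaction energy to obtain the one with zero-point energy; margin 0.2 kcal/mol, as far as that range reaches from the median; both margins are on the correction between the two kinds of energy, neither on the level's own error. On this step the coarser rule adds nothing: 14.1 kcal/mol against 13.1 kcal/mol computed, 1.0 kcal/mol apart, inside the coarser rule's margin of 1.8 kcal/mol. With the class's median, 14.1 kcal/mol less 1.0 kcal/mol, the estimate for this step, 13.1 kcal/mol, meets the computed value to the tenth; on this step the class's rule is the closer of the two.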